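In `[CH:2]#[CH:6].c1ccc2c(c1)O[B:7]([Br:9])O2>>c1ccc2c(c1)O[B:7](/[CH:2]=[CH:6]\[Br:9])O2`, the two reacting carbons of the alkyne, C2 and C6, each bear a single hydrogen, and the reacting boron, B7, bears Br9 and two ring oxygens. The step drawn here, read from left to right, is a haloboration of an alkyne, boron and the halogen adding to one side over four centres.

Two molecules stand on the reactant side. One is ethyne, whose carbons are joined by a triple bond. The other is bromocatecholborane, in which a benzene ring is fused to a five-membered ring that holds boron between two oxygens. The product side holds one molecule, a catechol boronate ester whose boron carries a two-carbon alkenyl chain ending in bromine.

Two new bonds appear on the product side: C2-B7 forms between an alkyne carbon and boron, and C6-Br9 forms between the second alkyne carbon and bromine. One bond is gone: B7-Br9 breaks. C2-C6 is drawn as a triple bond on the reactant side and as a double bond on the product side. Across that double bond, B7 on C2 and Br9 on C6 are drawn cis. Br9 is a terminal atom on boron in the reactant and a terminal atom on carbon in the product. The two ends of the alkyne are identical as drawn, so which of them receives boron is a matter of labelling alone.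

The level is B3LYP-D3(BJ)/def2-SVP in the gas phase, for geometries and harmonic frequencies too; in this class two molecules become one; the two reaction energies told here are taken between the separate, relaxed molecules of the two sides, as the product side's energy less the reactant side's. In electronic energy the reaction energy is -29.1 kcal/mol, with zero-point energy -25.6 kcal/mol: this step's correction comes to +3.5 kcal/mol. Every vibration keeps some energy even at absolute zero, its zero-point energy; one molecule made from two has more vibrations than the two had together. Across all classes, over 22,029 computed steps in which two molecules become one (none larger than 28 non-hydrogen atoms), the median of the corrections is +4.5 kcal/mol and four in five fall between +3.4 kcal/mol and +5.6 kcal/mol; for a step whose class is not counted, that gives: electronic reaction energy plus 4.5 kcal/mol, margin 1.1 kcal/mol. That count is mostly of cycloadditions, though, and a whole class of any kind can lie outside its margin. In this one class 62 steps are counted: median correction +2.7 kcal/mol, four fifths of them between +2.4 kcal/mol and +3.1 kcal/mol; the step told here stands over that range. On a further step of the class the estimate of the reaction energy with zero-point energy is its electronic reaction energy plus 2.7 kcal/mol, give or take 0.4 kcal/mol, that range's farthest reach from its median; neither margin says how accurate a reaction energy is at this level: each measures the spread of the correction. On this step the coarser rule gives -24.6 kcal/mol against -25.6 kcal/mol computed: 1.0 kcal/mol apart, inside the coarser rule's margin of 1.1 kcal/mol. With the class known, -29.1 kcal/mol plus 2.7 kcal/mol comes to -26.4 kcal/mol, which leaves 0.8 kcal/mol to the computed -25.6 kcal/mol, outside the class's margin of 0.4 kcal/mol; on this step the class's rule is the closer of the two.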